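The forecaster could see the structures of one step, the bonds that change, the level and the medium, and it could see no number of the calculation. The step as drawn is `O=[N+]([O-])c1ccc([C:9]2=[CH:6][C:1](=O)[C@H:4]2F)cc1>>O=[N+]([O-])c1ccc(/[C:9]([CH:6]=[C:1]=O)=[CH:4]\F)cc1`.

What can be read off the drawing? The four-membered ring holds C1, C4, C6 and C9. C1 carries the carbonyl oxygen, C4 carries the fluorine, and C9 carries the aryl ring with its nitro group. On the right of the arrow C1-C4 breaks, C1-C6 rises to a double bond, C9-C4 rises to a double bond, and C6-C9 drops to a single bond. The step drawn here, read from left to right, is an electrocyclic ring opening of a cyclobutenone to a vinylketene.

How high should the climb be? The forecaster reasoned that no outside partner would be involved. It reasoned that the barrier would weigh what the opening ring releases against the cost of twisting the ring and breaking the C1-C4 bond. It expected the aryl group on C9 to conjugate with the developing pi system. The nitro group should pull charge through that ring and lower the barrier somewhat. The forecaster also reasoned that the forming ketene would be a stabilized cumulene and that the ring would open more willingly for it. It concluded that these effects would put the barrier a bit below that of an unsubstituted ring.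

And what should the transition state look like? The forecaster pictured C1-C4 stretched well beyond a single bond and well short of the separated product distance. Since the step should be close to thermoneutral, the transition state should sit near the middle of the path.

How high is the barrier in the calculation? Energies are given in free energy (harmonic, 1 atm) at PBE0-D3(BJ)/def2-TZVP//B3LYP-D3(BJ)/def2-SVP in the gas phase, unless something else is named, and a barrier is counted from the reactant at its lowest located minimum. Keeping the structures of the saddle point and of the minima on both sides as B3LYP-D3(BJ)/def2-SVP gave them, the barrier in free energy (harmonic, 1 atm) above the reactant at its lowest located minimum in the gas phase is 20.4 kcal/mol at B3LYP-D3(BJ)/def2-SVP, 20.9 kcal/mol at B3LYP-D3(BJ)/6-31G(d), 24.2 kcal/mol at M06-2X/6-31G(d), 23.4 kcal/mol at M06-2X/def2-TZVP and 22.4 kcal/mol at PBE0-D3(BJ)/def2-TZVP. The blind forecast of 27.0 kcal/mol for the barrier in free energy (harmonic, 1 atm) above the reactant at its lowest located minimum at PBE0-D3(BJ)/def2-TZVP//B3LYP-D3(BJ)/def2-SVP in the gas phase lies 4.6 kcal/mol over the calculated value.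

What does a surrounding continuum do to that climb? Going from the gas phase to the SMD (solvation model based on density) continuum model of toluene at B3LYP-D3(BJ)/def2-SVP, in electronic energy, raises the barrier, counted from the reactant at its lowest located minimum, by 1.8 kcal/mol. Going from the gas phase to the SMD (solvation model based on density) continuum model of acetonitrile at B3LYP-D3(BJ)/def2-SVP, in electronic energy, raises the barrier, counted from the reactant at its lowest located minimum, by 2.8 kcal/mol.

How do the two sides compare? Between reactant and product stands a 0.8 kcal/mol reaction energy in free energy (harmonic, 1 atm) between the separate, relaxed molecules of the two sides at PBE0-D3(BJ)/def2-TZVP//B3LYP-D3(BJ)/def2-SVP in the gas phase.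

What kind of path joins them? The optimised saddle point has a single imaginary frequency of 561i cm-1. The path has a single stage.

How far does the breaking bond stretch? The path opens with C1-C4 measuring 1.57 Å at the reactant end of the path, and the saddle point has C1-C4 measuring 2.08 Å at the transition state. The forecast of 2.12 Å for C1-C4 is 0.04 Å longer than the calculated value and counts as a hit.

Where does the path stand at the saddle point? The charges are IAO charges and the bond orders are of Wiberg's kind, in the IAO basis, at B3LYP-D3(BJ)/def2-SVP. One atom of the breaking bond carries 0.35 e on C1 at the reactant end of the path and 0.38 e on C1 at the transition state. The other atom carries 0.12 e on C4 at the reactant end of the path and 0.06 e on C4 at the transition state. The four changing bonds come next, and the optimised structure has a C1-C4 bond order of 0.41, beside a C1-C6 bond order of 1.34 and a C9-C4 bond order of 1.28. Next to these stands a C6-C9 bond order of 1.34. C1-C4 has covered 57% of the way to its product bond order. The blind forecast that the transition state would be central holds: the saddle point is central.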